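I read the groups on the reacting atoms, and nothing else yet. The step is drawn as `CC[C:6]#[N+:3][O-:9].CS/[CH:5]=[CH:7]/C>>CC[C:6]1=[N:3][O:9][C@H:7](C)[C@H:5]1SC`. An ethyl group sits on C6. That carbon is the end of the chain C6, N3, O9, and the chain ends at O9. N3 carries the formal positive charge and O9 the formal negative one. In the other partner, C5 and C7 share the double bond. C5 bears a sulfur atom with a methyl group on it. C7 bears a plain methyl group.

Now the bonds. The right side has C5 bonded to C6 and C7 bonded to O9. Two bonds form, then: C6-C5 and O9-C7. C5-C7 drops to a single bond. C6-N3 is drawn triple on the left and double on the right. So the carbon with the sulfur ends up on the carbon with the ethyl group, and the carbon with the methyl group ends up on oxygen.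

The step drawn here, read from left to right, is a 1,3-dipolar cycloaddition of a nitrile oxide to an alkene.

I pin down what the calculation did. The saddle point and the minima on both sides were optimised at B3LYP-D3(BJ)/def2-SVP. At the saddle point the reacting atoms form a ring of five atoms. Every other level here is a single point on those geometries. Two questions stay open. How high is the barrier at each level? And how far apart do the levels put it?

Energies are given in electronic energy at B3LYP-D3(BJ)/def2-SVP in the gas phase and a barrier is counted from the separated molecules, unless something else is named. I begin with the level of the geometry, where the step has a 9.8 kcal/mol barrier in electronic energy above the separated molecules at B3LYP-D3(BJ)/def2-SVP in the gas phase. For the two ends of the step I note a reaction energy that comes to -44.6 kcal/mol in electronic energy between the separate, relaxed molecules of the two sides at B3LYP-D3(BJ)/def2-SVP in the gas phase.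

I turn to the single points and take them in turn. The next number is an 18.2 kcal/mol barrier in electronic energy above the separated molecules at M06-2X/def2-TZVP//B3LYP-D3(BJ)/def2-SVP in the gas phase. I set it against the starting level: in electronic energy in the gas phase, the change from B3LYP-D3(BJ)/def2-SVP to M06-2X/def2-TZVP//B3LYP-D3(BJ)/def2-SVP raises the barrier, counted from the separated molecules, by 8.4 kcal/mol. The two ends of the step now stand at a reaction energy that comes to -45.8 kcal/mol in electronic energy between the separate, relaxed molecules of the two sides at M06-2X/def2-TZVP//B3LYP-D3(BJ)/def2-SVP in the gas phase.

One level remains. Here the step has a 14.8 kcal/mol barrier in electronic energy above the separated molecules at ωB97M-V/def2-TZVP//B3LYP-D3(BJ)/def2-SVP in the gas phase. Its two ends come to a reaction energy that comes to -50.3 kcal/mol in electronic energy between the separate, relaxed molecules of the two sides at ωB97M-V/def2-TZVP//B3LYP-D3(BJ)/def2-SVP in the gas phase. I make the same check against the starting level: in electronic energy in the gas phase, the change from B3LYP-D3(BJ)/def2-SVP to ωB97M-V/def2-TZVP//B3LYP-D3(BJ)/def2-SVP raises the barrier, counted from the separated molecules, by 5.0 kcal/mol.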